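Bonds to make and to break, read off `O=[S@:5](c1ccc(Cl)cc1)[O:6][CH2:1][CH:4]=[CH2:8]>>O=[S@@:5](c1ccc(Cl)cc1)([CH2:8][CH:4]=[CH2:1])=[O:6]`: C8-S5 forms, C1-O6 breaks. As drawn, from left to right, this step is a [2,3] rearrangement of an allyl sulfinate to an allyl sulfone. Reactant first. S5 carries three groups: a doubly bonded oxygen, a chlorophenyl ring with its chlorine para to sulfur, and O6 by a single bond. The configuration at S5 is drawn as defined. O6 ties S5 to the allyl chain through C1, a methylene carbon. C1 is joined to C4, a methine carbon with one hydrogen, and C4 is double-bonded to C8, the terminal methylene. C8 is the chain end that carries no oxygen, and that is the carbon sulfur has to pick up. At the saddle point the reacting atoms S5, O6, C1, C4 and C8 form a ring of five atoms. The double bond of the chain changes place: C8-C4 drops to a single bond and C4-C1 rises to a double bond. O6 lets go of carbon, and O6-S5 rises to a double bond. In the product S5 bears two doubly bonded oxygens, the chlorophenyl ring and C8, and C1 is the new terminal methylene. Counted from the reactant at its lowest located minimum: electronic energies, gas phase, geometries from B3LYP-D3(BJ)/def2-SVP throughout. The barrier of this step: 37.8 kcal/mol at M06-2X/def2-TZVP; 36.5 kcal/mol at ωB97M-V/def2-TZVP; the move, -1.3 kcal/mol. In its class, 38 steps computed alike, the same change comes to -1.4 kcal/mol in the median and to between -1.8 kcal/mol and -1.1 kcal/mol in eight of ten: this step lies inside that span. What carries over to a next step computed alike is the barrier at M06-2X/def2-TZVP plus the class's median, with an allowance of 0.4 kcal/mol, as an estimate of the barrier at ωB97M-V/def2-TZVP: of the steps counted, eight of ten or more bear that out. This step's own barriers, 37.8 kcal/mol at M06-2X/def2-TZVP and 36.5 kcal/mol at ωB97M-V/def2-TZVP, differ by 1.3 kcal/mol; adding the median gives 36.4 kcal/mol and leaves 0.1 kcal/mol: within the allowance. This step is not among the 38 steps counted.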